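The job in `C[C:5]1(C)O[C:6]1(N)[OH:9].[NH:3]=[CH2:1]>>C[C:5](C)(O[C:6](N)=[O:9])[CH2:1][NH2:3]` is two bonds to make and two to break: C5-C1 forms, N3-H9 forms, C5-C6 breaks and O9-H9 breaks. By its class are meant the steps of two public data sets, computed anew, that share its pattern of bonds formed, broken and changed in order between the same elements.

One partner, `C[C:5]1(C)O[C:6]1(N)[OH:9]`, is an epoxide, a ring of three atoms: C5, C6 and an oxygen that carries no label. C5 carries two methyl groups and no hydrogen. C6 carries an amino group and a hydroxyl group, and H9 is the hydrogen of that hydroxyl group, on O9. This makes C6 a ring carbon with three heteroatoms on it: the ring oxygen, the amino nitrogen and O9. The other partner, `[NH:3]=[CH2:1]`, is methanimine: a methylene end, C1, double-bonded to N3, which holds one hydrogen.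

Of the three ring bonds, C5-C6 breaks; the two bonds to the ring oxygen stay, and the ring opens. H9 passes from O9 to N3, and C5 joins C1, the carbon end of the imine. C6-O9 rises to a double bond, and C1-N3 drops to a single bond. At the saddle point the reacting atoms form a ring of six atoms: C5, C1, N3, H9, O9 and C6. No bond to the amino group on C6 or to the methyl groups on C5 stands among those that change.

The product, `C[C:5](C)([CH2:1][NH2:3])O[C:6](N)=[O:9]`, is a carbamate. The former ring oxygen now links C5 and C6 in an open chain, C6 bears a carbonyl oxygen in O9, and C5 bears a new arm, C1 with two hydrogens, ending in N3 as a primary amino group that holds the former H9.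

Geometries from B3LYP-D3(BJ)/def2-SVP; on them electronic energies in the gas phase, barriers from the separated molecules. Between M06-2X/def2-TZVP and ωB97M-V/def2-TZVP this step's barrier moves by +1.0 kcal/mol: from 28.2 kcal/mol to 29.2 kcal/mol. In its class, 130 steps computed alike, the same change comes to +0.6 kcal/mol in the median and to between -0.6 kcal/mol and +1.4 kcal/mol in eight of ten: this step lies inside that span. For a next step of this class computed alike: add the class's median to the barrier at M06-2X/def2-TZVP and allow for 1.2 kcal/mol: in eight of ten or more of these steps the sum lay that near the barrier at ωB97M-V/def2-TZVP. For this step too the sum came within the allowance: 28.8 kcal/mol, 0.4 kcal/mol from its barrier at ωB97M-V/def2-TZVP; taken as it is, the barrier at M06-2X/def2-TZVP misses that at ωB97M-V/def2-TZVP by 1.0 kcal/mol; this step is one of the 130 steps counted.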